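In `Clc1ccccc1[C:7]1=[CH:6][CH2:1]S[CH2:9]1>>Clc1ccccc1-[c:7]1[cH:6][cH:1]s[cH:9]1.[H][H]`, the hydrogens H1 and H9 stand on C1 and C9, the two ring carbons bonded to sulfur. C9 is also bonded to C7, which carries the chlorophenyl group and a double bond to C6, and C6 is bonded to C1. H1-H9 forms, H1-C1 and C9-H9 break, and C1-C6 and C7-C9 gain double-bond character while C6-C7 loses some. The step drawn here, read from left to right, is a loss of dihydrogen from a five-membered ring (a 1,4-elimination across the ring).

The forecaster reasoned that H1-C1 and C9-H9 would break in a single event. It judged that H1 and H9 would have to approach closely while both bonds stretch, and it concluded that the step would be demanding. Sulfur next to C1 and C9 should weaken those bonds a little. Its lone pairs should help the developing pi system, so the barrier should sit somewhat below the purely hydrocarbon case. The chlorophenyl group was thought to be a roughly neutral spectator. For the overall energy, the forecaster argued that the new aromatic ring and its conjugation with the chlorophenyl group would give a driving force. It reasoned that breaking two bonds to make one would be an unfavourable trade in electronic terms. It expected the sulfur ring to bring only modest stabilisation, and it guessed that the products would lie above the reactant.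

To put numbers on this, unless the sentence names something else, read every energy as electronic energy at ωB97M-V/def2-TZVP on geometries from B3LYP-D3(BJ)/def2-SVP in the gas phase and every barrier as measured from the reactant at its lowest located minimum. The calculation finds a barrier that comes to 63.2 kcal/mol above the reactant at its lowest located minimum, in electronic energy at ωB97M-V/def2-TZVP//B3LYP-D3(BJ)/def2-SVP in the gas phase. As to the height of the saddle point, the blind forecast of 45.0 kcal/mol for the barrier in electronic energy above the reactant at its lowest located minimum at ωB97M-V/def2-TZVP//B3LYP-D3(BJ)/def2-SVP in the gas phase lies 18.2 kcal/mol under the calculated value.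

Zero-point energy is the first term to enter, with a barrier that comes to 58.6 kcal/mol above the reactant at its lowest located minimum, in electronic energy with zero-point energy at ωB97M-V/def2-TZVP//B3LYP-D3(BJ)/def2-SVP in the gas phase. Enthalpy comes next, with a barrier that comes to 58.0 kcal/mol above the reactant at its lowest located minimum, in enthalpy at ωB97M-V/def2-TZVP//B3LYP-D3(BJ)/def2-SVP in the gas phase. Free energy follows, with a barrier that comes to 59.6 kcal/mol above the reactant at its lowest located minimum, in free energy (harmonic, 1 atm) at ωB97M-V/def2-TZVP//B3LYP-D3(BJ)/def2-SVP in the gas phase. The treatment of low modes after Grimme gives a barrier that comes to 59.2 kcal/mol above the reactant at its lowest located minimum, in free energy (low modes after Grimme, 1 atm) at ωB97M-V/def2-TZVP//B3LYP-D3(BJ)/def2-SVP in the gas phase. The standard state of a free energy names the pressure or concentration at which each species is counted; for dissolved species that is a fixed concentration rather than a fixed pressure. Taken to that standard state, the harmonic treatment gives a barrier that comes to 59.6 kcal/mol above the reactant at its lowest located minimum, in free energy (harmonic, 1 M) at ωB97M-V/def2-TZVP//B3LYP-D3(BJ)/def2-SVP in the gas phase. The low modes after Grimme then give a barrier that comes to 59.2 kcal/mol above the reactant at its lowest located minimum, in free energy (low modes after Grimme, 1 M) at ωB97M-V/def2-TZVP//B3LYP-D3(BJ)/def2-SVP in the gas phase.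

The kind of energy now stays electronic, and the method varies. One set of structures, the saddle point and the minima on both sides as optimised at B3LYP-D3(BJ)/def2-SVP, gives a barrier in electronic energy above the reactant at its lowest located minimum in the gas phase of 59.6 kcal/mol at B3LYP-D3(BJ)/def2-SVP, 66.5 kcal/mol at B3LYP/6-31G(d), 60.0 kcal/mol at B3LYP-D3(BJ)/def2-TZVP, 65.3 kcal/mol at ωB97X-D/def2-SVP and 63.2 kcal/mol at ωB97M-V/def2-TZVP. Against the geometry's own level, from B3LYP-D3(BJ)/def2-SVP to B3LYP/6-31G(d)//B3LYP-D3(BJ)/def2-SVP the barrier, counted from the reactant at its lowest located minimum, rises by 6.9 kcal/mol; both barriers are in electronic energy in the gas phase. In the same comparison, from B3LYP-D3(BJ)/def2-SVP to B3LYP-D3(BJ)/def2-TZVP//B3LYP-D3(BJ)/def2-SVP the barrier, counted from the reactant at its lowest located minimum, moves by 0.4 kcal/mol: the two values count as about the same; both barriers are in electronic energy in the gas phase. Likewise, from B3LYP-D3(BJ)/def2-SVP to ωB97X-D/def2-SVP//B3LYP-D3(BJ)/def2-SVP the barrier, counted from the reactant at its lowest located minimum, rises by 5.7 kcal/mol; both barriers are in electronic energy in the gas phase.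

The path ends with a reaction energy that comes to 14.7 kcal/mol between the minima at the two ends of the path, in electronic energy at ωB97M-V/def2-TZVP//B3LYP-D3(BJ)/def2-SVP in the gas phase. The geometry's own level gives a reaction energy that comes to 13.7 kcal/mol between the minima at the two ends of the path, in electronic energy at B3LYP-D3(BJ)/def2-SVP in the gas phase. Full separation gives a reaction energy that comes to 15.7 kcal/mol between the separate, relaxed molecules of the two sides, in electronic energy at ωB97M-V/def2-TZVP//B3LYP-D3(BJ)/def2-SVP in the gas phase. The blind forecast of 10.0 kcal/mol for the reaction energy in electronic energy between the separate, relaxed molecules of the two sides at ωB97M-V/def2-TZVP//B3LYP-D3(BJ)/def2-SVP in the gas phase lies 5.7 kcal/mol under the calculated value.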